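A forecaster working blind had the drawn structures in front of it, the bonds that change, the level and the medium. What it could not see was any energy, distance or charge from the calculation. The step as drawn is `O=[C:11]1[C@H:10]2[CH:3]=[C:5](F)[C@@H:9]([O:7]1)[CH:8]=[CH:2]2>>O=[C:11]=[O:7].F[c:5]1[cH:3][cH:10][cH:2][cH:8][cH:9]1`. As drawn, from left to right, this step is a retro-Diels-Alder loss of carbon dioxide from the bicyclic adduct of a 2-pyrone and an alkyne.

Reading the reactant the way a chemist reads a drawing, the six-membered carbon ring runs C10, C3, C5, C9, C8, C2, with double bonds at C3-C5 and C2-C8 and the fluorine on C5. C10 and C9 are the bridgeheads. A two-atom bridge links them: the carbonyl carbon C11 sits on C10, the ring oxygen O7 sits on C9, and C11 and O7 are bonded to each other. Two bonds break, C10-C11 and C9-O7. The bridge leaves as carbon dioxide, and the carbon ring becomes fluorobenzene.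

The forecaster reasoned that this loss should release a great deal of energy, since a benzene ring and a very stable small molecule would both be gained. The forecaster argued that so favourable a step should have an early transition state. Both breaking bonds would be stretched there, with the ring unfinished and the leaving fragment still bent. The forecaster reasoned that breaking bonds would cost energy before the new ring paid anything back, so a real barrier should remain. The forecaster judged that heating should be needed, and it guessed a figure for the barrier from that. It guessed a length for each breaking bond as well.

Now to the optimised structures, beginning with the carbon-carbon bond of the bridge. On the calculated path it shows a C10-C11 distance of 1.55 Å at the reactant end of the path and a C10-C11 distance of 1.74 Å at the transition state. The forecast of 2.05 Å for C10-C11 came out 0.31 Å too long. Next comes the carbon-oxygen bond of the bridge, with a C9-O7 distance of 1.46 Å at the reactant end of the path and a C9-O7 distance of 1.91 Å at the transition state. The forecast of 2.25 Å for C9-O7 came out 0.34 Å too long.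

The transition state has a single imaginary frequency of 611i cm-1. Both breaking bonds take part in that motion: C10-C11 makes up 45% of the stretching of the two breaking bonds in the imaginary mode, and C9-O7 makes up 55% of the stretching of the two breaking bonds in the imaginary mode. Along the motion, the path runs in one stage.

Now the bonding itself: bond orders are Wiberg bond orders in the IAO basis and charges are IAO charges, at B3LYP-D3(BJ)/def2-SVP. At the transition state the two breaking bonds show a bond order of 0.66 for C10-C11 at the transition state and a bond order of 0.47 for C9-O7. The two ring bonds drawn double in the reactant stand at a bond order of 1.66 for C3-C5 and a bond order of 1.71 for C2-C8. The ring bonds out of the bridgehead C10 have a bond order of 1.09 for C10-C3 and a bond order of 1.10 for C10-C2. Those out of the bridgehead C9 have a bond order of 1.13 for C5-C9 and a bond order of 1.17 for C9-C8. Inside the leaving fragment there is a bond order of 1.39 for O7-C11.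

Charges belong beside their reactant values. The oxygen of the bridge carries a charge of -0.34 e on O7 at the reactant end of the path and a charge of -0.39 e on O7 at the transition state. The carbonyl carbon carries a charge of 0.52 e on C11 at the reactant end of the path and a charge of 0.52 e on C11 at the transition state. The bridgehead joined to the oxygen carries a charge of 0.05 e on C9 at the reactant end of the path and a charge of 0.03 e on C9 at the transition state. The other bridgehead carries a charge of -0.17 e on C10 at the reactant end of the path and a charge of -0.17 e on C10 at the transition state.

How far have the two breaking bonds come? C10-C11 stands at 28% of its change in bond order, and C9-O7 stands at 48% of its change in bond order. On average the two breaking bonds stand at 38% of their change in bond order. The blind forecast that the transition state would be early holds: this is an early transition state.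

That leaves the energy of the step. Unless something else is named, an energy here is an electronic energy at ωB97M-V/def2-TZVP on geometries from B3LYP-D3(BJ)/def2-SVP in the gas phase, and a barrier is counted from the reactant at its lowest located minimum. The whole step shows a reaction energy in electronic energy between the separate, relaxed molecules of the two sides at ωB97M-V/def2-TZVP//B3LYP-D3(BJ)/def2-SVP in the gas phase that comes to -48.6 kcal/mol. Several methods were applied to the climb to the transition state. On the geometries optimised at B3LYP-D3(BJ)/def2-SVP, the saddle point's and those of the minima on both sides, the barrier in electronic energy above the reactant at its lowest located minimum in the gas phase comes to 15.0 kcal/mol at B3LYP-D3(BJ)/def2-SVP, 14.4 kcal/mol at B3LYP/6-31G(d), 21.2 kcal/mol at M06-2X/6-31G(d), 20.3 kcal/mol at ωB97X-D/def2-SVP and 19.8 kcal/mol at ωB97M-V/def2-TZVP. The blind forecast of 28.0 kcal/mol for the barrier in electronic energy above the reactant at its lowest located minimum at ωB97M-V/def2-TZVP//B3LYP-D3(BJ)/def2-SVP in the gas phase came out 8.2 kcal/mol too high.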